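Before trusting any barrier, ask what the drawn structures alone say. The reactant is `CO[C:5](=[CH2:7])/[CH:4]=[CH:1]\[CH3:8]`. C5 carries a methoxy group and a double bond to the methylene carbon C7. C5 is joined to C4, C4 is doubly bonded to C1, and C1 bears the methyl carbon C8, which holds H8. The product is `CO/[C:5]([CH3:7])=[CH:4]/[CH:1]=[CH2:8]`. Here the former H8 sits on C7, now a methyl carbon, and C8 has become a terminal methylene.

What has to change to get from one drawing to the other? H8-C8 breaks and H8-C7 forms. In the carbon chain, C8-C1 rises to a double bond and C4-C5 rises to a double bond, while C1-C4 drops to a single bond and C5-C7 drops to a single bond. The methoxy group stays on C5 throughout and takes no part in the list of changing bonds. One hydrogen moves from one end of a five-carbon chain to the other, and the two double bonds shift along by one position.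

How high is the saddle point for this transfer? A number means nothing until its convention is fixed: unless something else is named, an energy here is an electronic energy at B3LYP-D3(BJ)/def2-SVP in the gas phase, and a barrier is counted from the reactant at its lowest located minimum. That level is also the one at which the saddle point and the minima were optimised. For the climb to the saddle point the calculation gives a 35.8 kcal/mol barrier in electronic energy above the reactant at its lowest located minimum at B3LYP-D3(BJ)/def2-SVP in the gas phase.

How far does that number depend on the level chosen? The optimised structures stay as they are while the level is exchanged. Keeping the functional family and changing the basis set, the calculation gives a 37.7 kcal/mol barrier in electronic energy above the reactant at its lowest located minimum at B3LYP/6-31G(d)//B3LYP-D3(BJ)/def2-SVP in the gas phase. With the second functional, the calculation gives a 34.1 kcal/mol barrier in electronic energy above the reactant at its lowest located minimum at PBE0-D3(BJ)/def2-SVP//B3LYP-D3(BJ)/def2-SVP in the gas phase. The same functional with the triple-zeta basis gives a 34.5 kcal/mol barrier in electronic energy above the reactant at its lowest located minimum at PBE0-D3(BJ)/def2-TZVP//B3LYP-D3(BJ)/def2-SVP in the gas phase. The third functional gives a 39.0 kcal/mol barrier in electronic energy above the reactant at its lowest located minimum at ωB97M-V/def2-TZVP//B3LYP-D3(BJ)/def2-SVP in the gas phase.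

Where does the product lie against the reactant? At the geometry's own level the calculation gives a reaction energy of -2.5 kcal/mol in electronic energy between the separate, relaxed molecules of the two sides at B3LYP-D3(BJ)/def2-SVP in the gas phase. The other levels follow in the same order, beginning with a reaction energy of -2.8 kcal/mol in electronic energy between the separate, relaxed molecules of the two sides at B3LYP/6-31G(d)//B3LYP-D3(BJ)/def2-SVP in the gas phase. Next come a reaction energy of -2.6 kcal/mol in electronic energy between the separate, relaxed molecules of the two sides at PBE0-D3(BJ)/def2-SVP//B3LYP-D3(BJ)/def2-SVP in the gas phase and a reaction energy of -3.2 kcal/mol in electronic energy between the separate, relaxed molecules of the two sides at PBE0-D3(BJ)/def2-TZVP//B3LYP-D3(BJ)/def2-SVP in the gas phase. The series closes with a reaction energy of -2.7 kcal/mol in electronic energy between the separate, relaxed molecules of the two sides at ωB97M-V/def2-TZVP//B3LYP-D3(BJ)/def2-SVP in the gas phase.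

What remains to ask is which way, and by how much, each level moves the barrier against the starting value. According to the calculation, going from B3LYP-D3(BJ)/def2-SVP to B3LYP/6-31G(d)//B3LYP-D3(BJ)/def2-SVP, in electronic energy in the gas phase, raises the barrier, counted from the reactant at its lowest located minimum, by 1.9 kcal/mol. Going from B3LYP-D3(BJ)/def2-SVP to PBE0-D3(BJ)/def2-SVP//B3LYP-D3(BJ)/def2-SVP, in electronic energy in the gas phase, lowers the barrier, counted from the reactant at its lowest located minimum, by 1.7 kcal/mol. Going from B3LYP-D3(BJ)/def2-SVP to PBE0-D3(BJ)/def2-TZVP//B3LYP-D3(BJ)/def2-SVP, in electronic energy in the gas phase, lowers the barrier, counted from the reactant at its lowest located minimum, by 1.3 kcal/mol. Going from B3LYP-D3(BJ)/def2-SVP to ωB97M-V/def2-TZVP//B3LYP-D3(BJ)/def2-SVP, in electronic energy in the gas phase, raises the barrier, counted from the reactant at its lowest located minimum, by 3.2 kcal/mol.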